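Start with the bonds that have to be made and broken in `Clc1ccc([C:2]#[CH:4])cc1.C[B:3](Cl)[Cl:9]>>C[B:3](Cl)/[C:2](c1ccc(Cl)cc1)=[CH:4]\[Cl:9]`: C2-B3 forms, C4-Cl9 forms, and B3-Cl9 breaks. The step drawn here, read from left to right, is a haloboration of an alkyne, boron and the halogen adding to one side over four centres.

Now read the atoms off the drawing with me. C2 is the alkyne carbon that carries the chlorinated benzene ring, and C4 is the terminal alkyne carbon with its hydrogen. B3 starts with three bonds, to the methyl carbon and to two chlorines, and Cl9 is the chlorine that moves. On the right, B3 again has three bonds: to the methyl carbon, to the remaining chlorine and to C2. C4 keeps its hydrogen and is now bonded to Cl9. C2-C4, drawn triple on the left, is drawn double on the right. The ring and its chlorine are drawn unchanged on both sides. The drawing shows you the two ends alone. The path has to tell you the height of the climb and the timing of the bonds.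

You need two conventions for that. What follows is electronic energy at B3LYP-D3(BJ)/def2-SVP in the gas phase, with each barrier counted from the complex of the two partners, wherever nothing else is named. Also, by bond order is meant the Wiberg bond order in the IAO basis, by charge the IAO charge.

Walk along the path from the reactant end, and keep your eye on B3, C2 and Cl9. 26% of the way along the stretch of the path in which the bonds change, the electronic energy at B3LYP-D3(BJ)/def2-SVP in the gas phase lies 20.0 kcal/mol above the complex of the two partners; C2-B3 measures 2.01 Å (bond order 0.33), C4-Cl9 measures 2.64 Å (0.04), B3-Cl9 measures 1.85 Å (0.95).

Where does the transition state lie? The transition state lies at 43% of the stretch of the path in which the bonds change.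

How high is the barrier there? The calculation gives a barrier of 23.5 kcal/mol at B3LYP-D3(BJ)/def2-SVP in the gas phase, in electronic energy, above the complex of the two partners. Right beside it stands a barrier of 25.3 kcal/mol at ωB97M-V/def2-TZVP//B3LYP-D3(BJ)/def2-SVP in the gas phase, in electronic energy, above the complex of the two partners.

Is this transition state early or late? Early or late is judged here by the bond orders: on average the three forming and breaking bonds have come 41% of their way at the transition state (early under 40%, late over 60%), which makes it central; the place on the way, in per cent of the stretch, is a second measure.

Which of the two new bonds has come further at that point? C2-B3 is further along than C4-Cl9 at the transition state.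

Do the bonds change together or one after the other? Along the path C4-Cl9 lags behind C2-B3, and along the path C4-Cl9 and B3-Cl9 change together. The path runs in one stage.

At which places do the three bonds reach their midpoints? C2-B3 is half changed at 35% of the stretch of the path in which the bonds change, C4-Cl9 is half changed at 53% of that stretch, and B3-Cl9 is half changed at 55% of that stretch.

Now put your eye on Cl9 and its two neighbours, B3 and C4. 76% of the way along the stretch of the path in which the bonds change, the electronic energy at B3LYP-D3(BJ)/def2-SVP in the gas phase lies 6.3 kcal/mol above the complex of the two partners; C2-B3 measures 1.58 Å (bond order 0.90), C4-Cl9 measures 1.86 Å (0.92), B3-Cl9 measures 2.32 Å (0.32).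

The point at 76% of that stretch is not the path's end: its energy stands 14.9 kcal/mol above the minimum at the product end of the path. In the calculation, the step has a reaction energy of -8.6 kcal/mol at B3LYP-D3(BJ)/def2-SVP in the gas phase, in electronic energy, between the minima at the two ends of the path.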